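The forecaster in this case could see the drawn structures and the list of bonds that change, and it could see no number from the calculation: no energy, no distance, no charge. The reaction as drawn is `O=[C:9]1[CH2:7][C@@:1](c2ccccn2)(C(F)(F)F)[O:8]1>>O=[C:9]=[CH2:7].FC(F)(F)[C:1](c1ccccn1)=[O:8]`.

The step drawn here, read from left to right, is a [2+2] cycloreversion of a beta-lactone to a ketene and a carbonyl compound.

The reactant holds a four-membered ring with one oxygen in it. Going round that ring, C9 carries the exocyclic oxygen and is bonded to C7 and O8, while C1 is bonded to C7 and O8 and bears a pyridyl ring and a trifluoromethyl group. Two ring bonds break, C7-C1 and O8-C9, and they lie opposite each other. C7-C9 rises to a double bond in one fragment. C1-O8 rises to a double bond in the other. No bond forms between any of these atoms.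

The forecaster expected the step to be uphill, and it reasoned that the transition state should therefore be late. Such a transition state would look more like the separated fragments than like the ring. The forecaster argued that the energy balance would be unfavourable, since two strong ring bonds would be lost and no new bond would repay them; that tally is mistaken, as the π bonds gained at C7-C9 and C1-O8 repay part of the loss. From these points the forecaster inferred a figure for the barrier.

The two lengths were reasoned from the charges that stretching might create. The forecaster reasoned that C1 would acquire positive character as C7-C1 lengthened. The pyridyl ring should delocalize that character, while the trifluoromethyl group should oppose it. C7 was thought to take on enolate character, which the forecaster mistakenly took to be spread over the two oxygens of the lactone; it can delocalize onto the exocyclic oxygen but not onto O8. The forecaster judged that stretching O8-C9 would leave an acylium-like C9 and that this would be less favourable. The forecaster concluded that C7-C1 should be considerably longer than O8-C9 at the transition state, with both well beyond their normal lengths.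

The calculation's account begins with these two ring bonds. The optimised ring has a C7-C1 distance of 1.54 Å at the reactant end of the path and an O8-C9 distance of 1.38 Å. The saddle point then has a C7-C1 distance of 2.14 Å at the transition state.

The forecast of 2.25 Å for C7-C1 was 0.11 Å too long, which counts as a hit.

On the carbon-oxygen side, the optimised saddle point has an O8-C9 distance of 1.90 Å.

The forecast of 1.90 Å for O8-C9 was exactly right, which counts as a hit.

With the geometry of the saddle point in hand, the next question is its height. For all that comes now, the level is ωB97M-V/def2-TZVP//B3LYP-D3(BJ)/def2-SVP in the gas phase and the energies are given in electronic energy with zero-point energy, unless something else is named; a barrier is counted from the minimum at the reactant end of the path. How far does a surrounding medium move that height? Going from the gas phase to the SMD (solvation model based on density) continuum model of toluene at B3LYP-D3(BJ)/def2-SVP, in electronic energy, moves the barrier, counted from the reactant at its lowest located minimum, by 0.8 kcal/mol, which counts as about the same. For the polar counterpart among the media treated, going from the gas phase to the SMD (solvation model based on density) continuum model of acetonitrile at B3LYP-D3(BJ)/def2-SVP, in electronic energy, moves the barrier, counted from the reactant at its lowest located minimum, by 1.0 kcal/mol, which counts as about the same. Next comes the comparison of methods. With the saddle point and the minima on both sides kept as optimised at B3LYP-D3(BJ)/def2-SVP, the barrier in electronic energy with zero-point energy above the minimum at the reactant end of the path in the gas phase comes to 51.8 kcal/mol at B3LYP-D3(BJ)/def2-SVP, 52.1 kcal/mol at B3LYP/6-31G(d), 55.9 kcal/mol at M06-2X/def2-TZVP, 60.8 kcal/mol at ωB97X-D/def2-SVP and 56.4 kcal/mol at ωB97M-V/def2-TZVP.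

The blind forecast of 48.0 kcal/mol for the barrier in electronic energy with zero-point energy above the minimum at the reactant end of the path at ωB97M-V/def2-TZVP//B3LYP-D3(BJ)/def2-SVP in the gas phase was 8.4 kcal/mol too low.

What remains is the look of the saddle point, and how far each bond has travelled on the way to it. The charges are IAO charges and the bond orders are of Wiberg's kind, in the IAO basis, at B3LYP-D3(BJ)/def2-SVP. The ring bonds stand at a C7-C1 bond order of 0.38 at the transition state and an O8-C9 bond order of 0.35. Within the two fragments the saddle point has a C7-C9 bond order of 1.35 and a C1-O8 bond order of 1.35. C7-C1 stands at 62% of its change in bond order, and O8-C9 stands at 65% of its change in bond order. O8-C9 and C7-C1 are about equally far along at the transition state, with a synchronicity of 0.97 at the transition state. Along the path the bonds change in one stage. On average the two breaking bonds stand at 63% of their change in bond order at the transition state.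

The blind forecast that the transition state would be late holds: the saddle point is late.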